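The bonds that have to be made and broken are read from the reaction as drawn: `[CH:9]#[N+:5][NH-:3].C[C:2](c1cccs1)=[O:4]>>C[C@@:2]1(c2cccs2)[NH:3][N:5]=[CH:9][O:4]1`. As drawn, from left to right, this step is a 1,3-dipolar cycloaddition of a nitrile imine to a carbonyl group. Two bonds form, C9-O4 and N3-C2, and no bond of the drawing breaks outright. The nitrile imine `[CH:9]#[N+:5][NH-:3]` is an open chain of three heavy atoms. Its carbon end, C9, carries one hydrogen and a triple bond to N5; the central N5 carries the formal positive charge; and the nitrogen end, N3, joined to N5 by a single bond, carries one hydrogen and the formal negative charge. The ketone `C[C:2](c1cccs1)=[O:4]` has its carbonyl group between C2 and O4, and C2 carries a methyl group and a thiophene ring, attached through the ring carbon next to sulfur. The carbon end of the chain bonds to the carbonyl oxygen, and the nitrogen end bonds to the carbonyl carbon. C9-N5 drops to a double bond, and O4-C2 drops to a single bond. The product `C[C@@:2]1(c2cccs2)[NH:3][N:5]=[CH:9][O:4]1` contains a new five-membered ring made of C2, N3, N5, C9 and O4, and it has no formal charges. C2 is now a stereocentre bearing O4, N3, the methyl group and the thiophene ring. Harmonic frequencies, geometries and energies all come from B3LYP-D3(BJ)/def2-SVP; ideal gases, 1 atm each, 298.15 K; both barriers are heights above the separated molecules; throughout this class two molecules meet at the saddle point. To the electronic barrier are added the changes in zero-point energy and thermal enthalpy and the entropy term, which is minus the temperature times the change in entropy. The correction of +13.0 kcal/mol carries this step's electronic barrier, 7.2 kcal/mol, to the barrier in free energy, 20.2 kcal/mol. Two molecules become one unit at the saddle point, so free motion turns into vibration: the entropy term alone comes to +12.4 kcal/mol. In the 60 steps counted for this class the median correction is +13.8 kcal/mol, four in five from +12.8 kcal/mol to +15.1 kcal/mol; this step's correction lies inside that range. An estimate for a further step of the class: its electronic barrier and 13.8 kcal/mol on top, give or take 1.3 kcal/mol; at least four counted steps in five bear that out. For this step the sum is 21.0 kcal/mol, the computed barrier 20.2 kcal/mol: a gap of 0.8 kcal/mol, inside the margin.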